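`FC(F)(F)[C:7]#[N+:5][O-:8].CN(Cc1ccccc1)[C:6]#[N:2]`

Student: What does putting a cyano group on C7 in place of a trifluoromethyl group do to this ring closure?

Tutor: Let us begin with the drawings. The trifluoromethyl member is `FC(F)(F)[C:7]#[N+:5][O-:8].CN(Cc1ccccc1)[C:6]#[N:2]>>CN(Cc1ccccc1)[c:6]1[o:8][n:5][c:7](C(F)(F)F)[n:2]1`, and the cyano member is `N#C[C:7]#[N+:5][O-:8].CN(Cc1ccccc1)[C:6]#[N:2]>>CN(Cc1ccccc1)[c:6]1[o:8][n:5][c:7](C#N)[n:2]1`. The partner common to both is `CN([C:6]#[N:2])Cc1ccccc1`. Its C6 is triply bonded to N2 and carries a nitrogen that bears a methyl group and a benzyl group. The other partner has C7 triply bonded to N5, and N5 bonded to O8, with the positive formal charge on N5 and the negative one on O8. The varied group stands directly on C7, an atom that gains a bond. Two bonds form, C7-N2 and O8-C6, and the five atoms C7, N5, O8, C6 and N2 make up the new ring. N5 lies between C7 and O8.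

That leaves three questions. What happens to the barrier when the group changes? What happens at C7-N2, the new bond on the atom that carries the group? And what happens at O8-C6, on the other side of the new ring?

Take the barrier. What follows is electronic energy at ωB97M-V/def2-TZVP on geometries from B3LYP-D3(BJ)/def2-SVP in the gas phase, with each barrier counted from the separated molecules, wherever nothing else is named. In the calculation, going from the trifluoromethyl member to the cyano member raises the barrier in electronic energy above the separated molecules at ωB97M-V/def2-TZVP//B3LYP-D3(BJ)/def2-SVP in the gas phase by 1.9 kcal/mol, from 11.0 kcal/mol to 12.9 kcal/mol.

Now look at each transition state. The varied group stands on C7. The bond to ask about next is C7-N2. How long is it in each member? Between the optimised structures, C7-N2 at the transition state of the trifluoromethyl member, 1.89 Å, is shorter than that bond at the transition state of the cyano member, 1.96 Å.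

O8 is joined to C7 through N5, and its new bond reaches to C6 of the other partner. How long is O8-C6 at each saddle point? O8-C6 at the transition state of the trifluoromethyl member, 2.87 Å, is longer than that bond at the transition state of the cyano member, 2.56 Å.

Beside the lengths, bond orders are Wiberg bond orders in the IAO basis, at B3LYP-D3(BJ)/def2-SVP. How far have the two new bonds come in each member? The mean share of their change in bond order that the two forming bonds have made at the transition state of the trifluoromethyl member, 19%, and that at the transition state of the cyano member, 19%, are about the same. Within the trifluoromethyl member, which of the two is further along? At the transition state of the trifluoromethyl member, O8-C6 is less advanced than C7-N2. How evenly do the two bonds change in each member? The synchronicity at the transition state of the cyano member, 0.58, is larger than that at the transition state of the trifluoromethyl member, 0.47. And where on the path do the saddle points stand? The transition state is early in both members.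

Where does the step end? It ends in the ring of the drawing, each member with its own group on C7. For these two products, the reaction energy in electronic energy between the separate, relaxed molecules of the two sides at ωB97M-V/def2-TZVP//B3LYP-D3(BJ)/def2-SVP in the gas phase for the trifluoromethyl member, -74.3 kcal/mol, is lower than that for the cyano member, -69.9 kcal/mol. With the method of the geometries, the barrier in electronic energy above the separated molecules at B3LYP-D3(BJ)/def2-SVP in the gas phase for the cyano member, 9.7 kcal/mol, is higher than that for the trifluoromethyl member, 5.3 kcal/mol.

Does the C7-N2 distance at the transition state go along with the barrier here?

In this pair the lower barrier in electronic energy above the separated molecules at ωB97M-V/def2-TZVP//B3LYP-D3(BJ)/def2-SVP in the gas phase goes with the shorter C7-N2 distance at the transition state.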